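`C/[N:7]=[C:9](\c1ccc(-c2ccccc2Cl)cc1)[N:8]=[N+:5]=[N-:4]`

N7-N4 is the one new bond to make here, and it closes the ring: the imine nitrogen N7 joins the terminal azide nitrogen N4. In the same step, C9-N8 gains double-bond character and N7-C9 and N8-N5 each drop to a single bond, reading the product with localised bonds. Nothing has to break outright: every atom keeps the neighbours it had in the starting molecule, and the ring closure only adds a link between two ends of one chain.

Whole reaction, for my own reference: `C/[N:7]=[C:9](\c1ccc(-c2ccccc2Cl)cc1)[N:8]=[N+:5]=[N-:4]>>C[n:7]1[c:9](-c2ccc(-c3ccccc3Cl)cc2)[n:8][n:5][n:4]1`.

The starting molecule is `C/[N:7]=[C:9](/[N:8]=[N+:5]=[N-:4])c1ccc(-c2ccccc2Cl)cc1`. Its reacting part is a chain of five atoms, N7, C9, N8, N5 and N4. N7 carries a methyl group and is drawn with a double bond to C9. C9 carries two further groups: the azide, attached through N8, and a benzene ring. In the azide, N5 has the formal positive charge and N4 the formal negative one. The benzene ring on C9 has a second benzene ring in its para position, and that outer ring has a chlorine atom ortho to the link between the two rings.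

The product is `C[n:7]1[n:4][n:5][n:8][c:9]1-c1ccc(-c2ccccc2Cl)cc1`, with one five-membered ring made of four nitrogens and one carbon. Going round it: N7, C9, N8, N5, N4, then back to N7. The formal charges of the azide are gone from the drawing. The methyl group stays on N7, now a ring nitrogen. The biaryl group stays on C9, now the only ring carbon, between N7 and N8, and the chlorine stays on its outer ring. N8, N5 and N4 carry ring bonds alone.

The reaction is intramolecular: one molecule goes in, and one comes out, an isomer of the start.

As drawn, this reaction is an azide-tetrazole ring closure; a card of that class is counted over 32 such reactions that we have computed ourselves, each with a path that joins its two ends; all of them start from an N-methylbenzimidoyl azide with a group in the para position. At ωB97M-V/def2-TZVP//B3LYP-D3(BJ)/def2-SVP in the gas phase, all energies are electronic; a barrier counts from the minimum at the reactant end of the path. The card's barriers have a median of 13.8 kcal/mol; eight of ten lie between 13.7 kcal/mol and 13.9 kcal/mol. As an estimate for a member left out, the median of the others has a mean absolute error of 0.1 kcal/mol; for 100% of the members it lies within two kcal/mol. For this reaction the estimate, the median of the other members, is 13.8 kcal/mol. The barrier from the calculation itself is 13.8 kcal/mol. Against the card's middle eight tenths this barrier lies at the span's lower edge. The estimate came out exactly right, to the tenth; the card's mean error is 0.1 kcal/mol. At the saddle point, N7-N4 measures 2.19 Å to 2.20 Å in eight of ten of the card's reactions, 2.20 Å by the card's estimate and 2.20 Å in the calculation. By how far its bonds have changed, this is an early transition state.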